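Before I look at any energy, I want to see what sits on the reacting atoms, so here is the methyl member as drawn: `C[N:5]=[N+:4]=[N-:1].COCC[C:7]#[CH:6]>>COCC[c:7]1[n:1][n:4][n:5](C)[cH:6]1`. Each member pairs an azide with the same alkyne, `[CH:6]#[C:7]CCOC`. On the alkyne side, C6 carries a hydrogen and C7 carries the chain, which is two methylene carbons and then a methoxy group. On the azide side, N1 is the bare end, drawn with the negative charge, and N4 is the middle nitrogen, drawn with the positive charge. N5 carries the group that changes from member to member.

Two new bonds form, N5-C6 and N1-C7. The product of the methyl member is `COCC[c:7]1[cH:6][n:5](C)[n:4][n:1]1`, and its ring holds N5, N4, N1, C7 and C6. The group on N5 therefore ends up on a ring nitrogen beside the ring carbon that keeps the hydrogen, while the ether chain stays on C7. In the methyl member the reacting atoms form a ring of five atoms at the transition state.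

The alkyne never changes, so all the interest lies in the group on N5, and N5 is itself one of the atoms taking a new bond. The other three azides are the allyl member `C=CC[N:5]=[N+:4]=[N-:1]`, the methoxymethyl member `COC[N:5]=[N+:4]=[N-:1]` and the ethyl member `CC[N:5]=[N+:4]=[N-:1]`. In all four, N5 is bonded to a saturated carbon. The methyl and ethyl groups hold only saturated carbon and hydrogen, and the ethyl group has one further carbon. The allyl group has a carbon-carbon double bond, one carbon removed from N5. The methoxymethyl group has an oxygen directly on the carbon bonded to N5. That gives a plain pair and two groups with something extra close to the reacting nitrogen.

The forecaster reasoned that whatever pulled electron density out of the azide should help, and that contact between the two partners should help too. It reasoned that the oxygen of the methoxymethyl group would pull hardest and could touch the hydrogen on C6, so it expected the lowest barrier there. The forecaster expected that the allyl member would come next, since its unsaturated carbon should pull mildly and offer a polarizable surface to the alkyne chain. The forecaster thought that the ethyl and methyl groups would both push electron density toward the azide. It judged that the extra carbon of the ethyl group would make up for this through dispersion with the ether chain, and that the methyl member would stand above the ethyl member with the highest barrier of the four.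

Now for the climb itself. Unless something else is named, barriers are counted from the separated molecules and given in electronic energy, in the gas phase, at ωB97M-V/def2-TZVP//B3LYP-D3(BJ)/def2-SVP.

The blind forecast that the barriers would rise in the order the methoxymethyl member, the allyl member, the ethyl member and the methyl member does not hold: in rising order of the barrier in electronic energy above the separated molecules at ωB97M-V/def2-TZVP//B3LYP-D3(BJ)/def2-SVP in the gas phase: the methyl member, 20.2 kcal/mol, and the allyl member, 20.8 kcal/mol, and the methoxymethyl member, 20.8 kcal/mol, about the same; the ethyl member, 22.0 kcal/mol. Across the four azides the calculation gives a range of 1.8 kcal/mol between the lowest and the highest value of the barrier in electronic energy above the separated molecules at ωB97M-V/def2-TZVP//B3LYP-D3(BJ)/def2-SVP in the gas phase in the series.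

A second set of barriers comes from the functional used to optimise the structures. It starts with a barrier of 14.7 kcal/mol in electronic energy above the separated molecules at B3LYP-D3(BJ)/def2-SVP in the gas phase for the methyl member, and beside it stands a barrier of 14.5 kcal/mol in electronic energy above the separated molecules at B3LYP-D3(BJ)/def2-SVP in the gas phase for the allyl member. The other two azides come in with a barrier of 15.0 kcal/mol in electronic energy above the separated molecules at B3LYP-D3(BJ)/def2-SVP in the gas phase for the methoxymethyl member and a barrier of 16.0 kcal/mol in electronic energy above the separated molecules at B3LYP-D3(BJ)/def2-SVP in the gas phase for the ethyl member. This second set spans a range of 1.5 kcal/mol between the lowest and the highest value of the barrier in electronic energy above the separated molecules at B3LYP-D3(BJ)/def2-SVP in the gas phase in the series.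

Does the reaction energy change from member to member along with the barrier? In rising order of the reaction energy in electronic energy between the separate, relaxed molecules of the two sides at ωB97M-V/def2-TZVP//B3LYP-D3(BJ)/def2-SVP in the gas phase: the ethyl member, -76.1 kcal/mol, and the methyl member, -76.1 kcal/mol, and the allyl member, -75.9 kcal/mol, and the methoxymethyl member, -75.2 kcal/mol, about the same.

Next I want to see the two new bonds at the top of the climb. In the optimised structures, N5-C6 at the transition state of the methyl member, 2.18 Å, and N1-C7, 2.20 Å, are about the same. N5-C6 at the transition state of the allyl member, 2.18 Å, and N1-C7, 2.20 Å, are about the same. N5-C6 at the transition state of the methoxymethyl member, 2.18 Å, and N1-C7, 2.19 Å, are about the same. Now the ethyl azide, with its one further carbon: N5-C6 at the transition state of the ethyl member, 2.17 Å, is shorter than N1-C7, 2.21 Å.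

How evenly do the two bonds change, then? By bond order is meant the Wiberg bond order in the IAO basis, at B3LYP-D3(BJ)/def2-SVP. On this measure the calculation has a synchronicity of 0.98 at the transition state of the methyl member, along with a synchronicity of 0.98 at the transition state of the allyl member and a synchronicity of 0.98 at the transition state of the methoxymethyl member. The ethyl azide comes in with a synchronicity of 0.96 at the transition state of the ethyl member. For that same azide, at the transition state of the ethyl member, N5-C6 and N1-C7 are about equally far along, and the two forming bonds have made 22% of their change in bond order on average at the transition state of the ethyl member. Turning back to the methyl azide, the two forming bonds have made 22% of their change in bond order on average at the transition state of the methyl member. The two azides with the double bond and the oxygen go the same way: the two forming bonds have made 22% of their change in bond order on average at the transition state of the allyl member, and the two forming bonds have made 22% of their change in bond order on average at the transition state of the methoxymethyl member.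

As for where the saddle point lies on the path, the transition state is early in all four members.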